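On seeing `C=[C:3](/[CH:1]=[CH:8]\[NH2:6])[CH3:7]>>[CH4:7].[H]/[N:6]=[CH:8]/[CH:1]=[C:3]=C`, the forecaster thought of a fragmentation that throws out methane through a cyclic transition state.

The drawing says what must move. In `C=[C:3]([CH3:7])/[CH:1]=[CH:8]\[NH2:6]`, N6 carries H6 and is joined to C8, C8 is double-bonded to C1, and C1 is joined to C3. C3 carries the methyl carbon C7 and a methylene end. To reach methane, `[CH4:7]`, and `[H]/[N:6]=[CH:8]/[CH:1]=[C:3]=C`, H6 has to pass from N6 to C7, and C7 has to part from C3. The bond C7-H6 forms, and N6-H6 and C7-C3 break. Along the chain, N6-C8 rises to a double bond, C1-C8 drops to a single bond and C3-C1 rises to a double bond. H6, N6, C8, C1, C3 and C7 make up the ring of six atoms in the transition state.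

The forecaster reasoned that methane is about the poorest group this fragmentation can expel. It reasoned that the carbon-carbon bond to a methyl is strong and that N6-H6 is strong as well. The forecaster judged that C7-H6 would form at an unactivated carbon with nothing to help it. The forecaster expected the cumulated product to be a high-energy one, so the step should be strongly uphill. The forecaster reasoned that two strong single bonds breaking in one process to give that cumulene would set the height of the barrier. The forecaster concluded that so uphill a step with so poor a leaving group would have a late transition state. C7-C3 should already be plainly stretched at that point, before the hydrogen transfer could be completed. The forecaster pictured C7-H6 as fairly short by then, and it guessed a figure for each of the two lengths.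

Now for the calculation. What follows is electronic energy at ωB97M-V/def2-TZVP on geometries from B3LYP-D3(BJ)/def2-SVP in the gas phase wherever nothing else is named, with each barrier counted from the minimum at the reactant end of the path. For the height of the step it gives a barrier of 80.6 kcal/mol in electronic energy above the minimum at the reactant end of the path at ωB97M-V/def2-TZVP//B3LYP-D3(BJ)/def2-SVP in the gas phase. The blind forecast of 68.0 kcal/mol for the barrier in electronic energy above the minimum at the reactant end of the path at ωB97M-V/def2-TZVP//B3LYP-D3(BJ)/def2-SVP in the gas phase came out 12.6 kcal/mol too low. Beside the barrier stands a reaction energy in electronic energy between the minima at the two ends of the path at ωB97M-V/def2-TZVP//B3LYP-D3(BJ)/def2-SVP in the gas phase that comes to 31.9 kcal/mol.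

The transition state has a single imaginary frequency of 1654i cm-1. What moves in that mode? C7-H6 makes up 51% of the stretching of the three forming and breaking bonds in the imaginary mode, and N6-H6 makes up 49% of the stretching of the three forming and breaking bonds in the imaginary mode. C7-C3 makes up 0% of the stretching of the three forming and breaking bonds in the imaginary mode.

The lengths come next, starting with the atom in motion. The bond it leaves shows N6-H6 measuring 1.01 Å at the reactant end of the path and N6-H6 measuring 1.29 Å at the transition state. The bond it moves to has C7-H6 measuring 1.10 Å at the product end of the path, set against C7-H6 measuring 1.40 Å at the transition state. The forecast of 1.40 Å for C7-H6 came out exactly right, which counts as a hit. Then comes the bond to the methyl group, with C7-C3 measuring 1.51 Å at the reactant end of the path and C7-C3 measuring 2.29 Å at the transition state. The forecast of 2.15 Å for C7-C3 came out 0.14 Å too short, which counts as a hit.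

Turning from lengths to the electrons, charges are IAO charges and bond orders are Wiberg bond orders in the IAO basis, at B3LYP-D3(BJ)/def2-SVP. In the exchange of partners the calculation shows C7-H6 with a bond order of 0.42 at the transition state, N6-H6 with a bond order of 0.47 and C7-C3 with a bond order of 0.34. Side by side, the bond order of C7-C3 at the transition state, 0.34, is smaller than that of N6-H6, 0.47. Along the chain from N6 to C3 the bonds show N6-C8 with a bond order of 1.53 at the transition state, C1-C8 with a bond order of 1.34 and C3-C1 with a bond order of 1.48.

At the methyl carbon the calculation has -0.39 e on C7 at the reactant end of the path and -0.57 e on C7 at the transition state. For the moving hydrogen the pair is 0.26 e on H6 at the reactant end of the path and 0.22 e on H6 at the transition state. For the nitrogen the pair is -0.47 e on N6 at the reactant end of the path and -0.42 e on N6 at the transition state. At the carbon that keeps the chain, the pair is 0.03 e on C3 at the reactant end of the path and 0.09 e on C3 at the transition state.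

How far has each bond come? C7-H6 has covered 44% of the way to its product bond order, and N6-H6 has covered 50% of the way to its product bond order. C7-C3 has covered 67% of the way to its product bond order. C7-C3 is further along than C7-H6 at the transition state, and at the transition state, N6-H6 is less advanced than C7-C3. On average the three forming and breaking bonds stand at 53% of their change in bond order at the transition state, with a synchronicity of 0.88 at the transition state. The path has a single stage. As for the look of the transition state, the blind forecast that the transition state would be late does not hold: the transition state is central.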